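I start from what the forecaster could see. It could see the structures, the bonds that change, the level, the medium and what was asked. It could see no number of the calculation.

I read the drawing first. The reactant is `O=[C:6]([OH:1])[CH2:7][C:4](=[O:3])C(F)(F)F`. C6 carries O1, and H1 is bonded to O1. C7 is a methylene that joins C6 to C4. C4 carries O3 and the trifluoromethyl group. The products are `O=[C:6]=[O:1]` and `[CH2:7]=[C:4]([OH:3])C(F)(F)F`. O3-H1 forms. C7-C6 breaks. O1-H1 breaks. C4-C7 rises to a double bond. C6-O1 rises to a double bond. O3-C4 drops to a single bond. One bond forms and two break in the same step.

Now the forecast. The forecaster reasoned that the hydrogen transfer and the carbon-carbon cleavage would be coupled. The forecaster expected the trifluoromethyl group to pull two ways. It reasoned that O3 would be less basic and harder to protonate. It also reasoned that the group would stabilise the negative charge gathering on the fragment as the carbon-carbon bond stretches. From that balance the forecaster inferred a value for the barrier. The forecaster pictured H1 in mid-flight. It reasoned that the poorly basic O3 would pull H1 only once the carbon-carbon bond was stretched. That should leave H1 a little nearer O1 than O3. The forecaster argued that both coordinates would be about equally developed and that the products would lie close to the reactant. The forecaster concluded that the transition state should lie centrally between reactant and products.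

I turn to the calculation, energy first. The level is ωB97M-V/def2-TZVP//B3LYP-D3(BJ)/ma-def2-SVP (with p functions on hydrogen) in a conductor-like polarizable continuum model of water and the energies are given in electronic energy with zero-point energy, unless something else is named; a barrier is counted from the reactant at its lowest located minimum; the geometries were optimised in that medium too. The climb for this step comes out as a barrier of 28.8 kcal/mol in electronic energy with zero-point energy above the reactant at its lowest located minimum at ωB97M-V/def2-TZVP//B3LYP-D3(BJ)/ma-def2-SVP (with p functions on hydrogen) in a conductor-like polarizable continuum model of water. The blind forecast of 26.0 kcal/mol for the barrier in electronic energy with zero-point energy above the reactant at its lowest located minimum at ωB97M-V/def2-TZVP//B3LYP-D3(BJ)/ma-def2-SVP (with p functions on hydrogen) in a conductor-like polarizable continuum model of water was 2.8 kcal/mol too low.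

Now the geometry, one bond at a time. I begin with the bond that forms. I anchor it on the finished bond, with O3-H1 measuring 0.97 Å at the product end of the path. The saddle point itself has O3-H1 measuring 1.02 Å at the transition state. The forecast of 1.28 Å for O3-H1 was 0.26 Å too long.

Next, the bond that H1 leaves. I anchor it with O1-H1 measuring 0.99 Å at the reactant end of the path. The saddle point shows O1-H1 measuring 1.66 Å at the transition state. The forecast of 1.20 Å for O1-H1 was 0.46 Å too short.

Then the carbon-carbon bond that breaks. I note C7-C6 measuring 1.53 Å at the reactant end of the path, and then C7-C6 measuring 1.82 Å at the transition state.

Lengths are one measure. I want a second. For that second measure, by bond order is meant the Wiberg bond order in the IAO basis, by charge the IAO charge, at B3LYP-D3(BJ)/ma-def2-SVP (with p functions on hydrogen). H1 stands between a bond order of 0.68 for O3-H1 at the transition state and a bond order of 0.15 for O1-H1. O3-H1 has covered 80% of the way to its product bond order, and O1-H1 has covered 80% of the way to its product bond order. At the transition state, O3-H1 and O1-H1 are about equally far along. The heavy-atom frame carries a bond order of 0.54 for C7-C6 at the transition state. C7-C6 has covered 43% of the way to its product bond order. At the transition state, C7-C6 is less advanced than O1-H1. The hydrogen transfer thus runs ahead of the carbon-carbon cleavage, against the forecaster's guess that the two would be about equally developed. The other three bonds on my list show a bond order of 1.35 for C4-C7 at the transition state, a bond order of 1.57 for C6-O1 and a bond order of 1.35 for O3-C4. One overall figure next: on average the three forming and breaking bonds stand at 68% of their change in bond order. The calculation also gives a synchronicity of 0.82 at the transition state. The path has a single stage.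

One question remains. Where does the saddle point stand between the two ends? The blind forecast that the transition state would be central does not hold: this is a late transition state.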